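Let us begin with what sits on the reacting atoms: `C[S:8](C)=O.N#Cc1ccc([C:1](=[O:5])[O:4][OH:3])cc1>>C[S:8](C)(=O)=[O:3].N#Cc1ccc([C:1]([OH:5])=[O:4])cc1`. S8 carries two methyl groups and one oxygen. O3 carries H3 and is bonded to O4, and O4 is joined to C1. C1 also holds O5 as its carbonyl oxygen and stands on a benzene ring with a cyano group para to it. Reading across the arrow, S8-O3 and H3-O5 form, while O3-H3 and O3-O4 break. Around C1, C1-O5 drops to a single bond and O4-C1 rises to a double bond.

As drawn, from left to right, this step is an oxidation of a sulfoxide to a sulfone by a peracid.

We have one set of structures: the saddle point and the minima on both sides were optimised at B3LYP-D3(BJ)/def2-SVP in the gas phase, and every other level on our board is a single point on those geometries. How high is the barrier for this step? How far does that number differ from level to level, and what becomes of the reaction energy?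

Barriers are counted from the separated molecules; unless something else is named they are given in electronic energy, in the gas phase, at B3LYP-D3(BJ)/def2-SVP. For the geometry's own level, the calculation gives a barrier of 4.0 kcal/mol in electronic energy above the separated molecules at B3LYP-D3(BJ)/def2-SVP in the gas phase. The step as drawn comes with a -55.1 kcal/mol reaction energy in electronic energy between the separate, relaxed molecules of the two sides at B3LYP-D3(BJ)/def2-SVP in the gas phase.

The next level keeps the basis set, and there we find a barrier of 6.8 kcal/mol in electronic energy above the separated molecules at PBE0-D3(BJ)/def2-SVP//B3LYP-D3(BJ)/def2-SVP in the gas phase. Beside that stands a -59.4 kcal/mol reaction energy in electronic energy between the separate, relaxed molecules of the two sides at PBE0-D3(BJ)/def2-SVP//B3LYP-D3(BJ)/def2-SVP in the gas phase. Here, in electronic energy in the gas phase, the change from B3LYP-D3(BJ)/def2-SVP to PBE0-D3(BJ)/def2-SVP//B3LYP-D3(BJ)/def2-SVP raises the barrier, counted from the separated molecules, by 2.8 kcal/mol.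

Now we leave that basis set. The calculation returns a barrier of 16.6 kcal/mol in electronic energy above the separated molecules at M06-2X/6-311+G(d,p)//B3LYP-D3(BJ)/def2-SVP in the gas phase. With it goes a -58.7 kcal/mol reaction energy in electronic energy between the separate, relaxed molecules of the two sides at M06-2X/6-311+G(d,p)//B3LYP-D3(BJ)/def2-SVP in the gas phase. For this pair, in electronic energy in the gas phase, the change from B3LYP-D3(BJ)/def2-SVP to M06-2X/6-311+G(d,p)//B3LYP-D3(BJ)/def2-SVP raises the barrier, counted from the separated molecules, by 12.6 kcal/mol.

Two of the remaining levels share one functional and differ in basis set. The first of them has a barrier of 12.6 kcal/mol in electronic energy above the separated molecules at ωB97X-D/6-311+G(d,p)//B3LYP-D3(BJ)/def2-SVP in the gas phase, and we write next to it a -60.2 kcal/mol reaction energy in electronic energy between the separate, relaxed molecules of the two sides at ωB97X-D/6-311+G(d,p)//B3LYP-D3(BJ)/def2-SVP in the gas phase. Once again, in electronic energy in the gas phase, the change from B3LYP-D3(BJ)/def2-SVP to ωB97X-D/6-311+G(d,p)//B3LYP-D3(BJ)/def2-SVP raises the barrier, counted from the separated molecules, by 8.6 kcal/mol. Its partner has a barrier of 14.3 kcal/mol in electronic energy above the separated molecules at ωB97X-D/def2-TZVP//B3LYP-D3(BJ)/def2-SVP in the gas phase, and next to that we write a -74.4 kcal/mol reaction energy in electronic energy between the separate, relaxed molecules of the two sides at ωB97X-D/def2-TZVP//B3LYP-D3(BJ)/def2-SVP in the gas phase. On the board, in electronic energy in the gas phase, the change from B3LYP-D3(BJ)/def2-SVP to ωB97X-D/def2-TZVP//B3LYP-D3(BJ)/def2-SVP raises the barrier, counted from the separated molecules, by 10.3 kcal/mol.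

One more level shares that basis set, and it brings a barrier of 15.0 kcal/mol in electronic energy above the separated molecules at ωB97M-V/def2-TZVP//B3LYP-D3(BJ)/def2-SVP in the gas phase. The same structures here carry a -73.0 kcal/mol reaction energy in electronic energy between the separate, relaxed molecules of the two sides at ωB97M-V/def2-TZVP//B3LYP-D3(BJ)/def2-SVP in the gas phase. For this final pair, in electronic energy in the gas phase, the change from B3LYP-D3(BJ)/def2-SVP to ωB97M-V/def2-TZVP//B3LYP-D3(BJ)/def2-SVP raises the barrier, counted from the separated molecules, by 11.0 kcal/mol.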